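The forecaster had the structures and nothing else. It could see which bonds change, the level and the medium. It could see no calculated number. I write the step down as it saw it: `CC[N-:3]/[N+:9](C)=[N:6]/C.N#CC[C:1]#[CH:5]>>CC[N:3]1[N:9](C)[N:6](C)[C:1](CC#N)=[CH:5]1`.

The step drawn here, read from left to right, is a 1,3-dipolar cycloaddition of an azimine to an alkyne.

Partner A is `CC[N-:3]/[N+:9](C)=[N:6]/C`, which bears N3, N6 and N9, and partner B is `[CH:5]#[C:1]CC#N`, which bears C1 and C5.

I read the atoms one at a time. N3 carries the formal negative charge and the ethyl group. N9 carries the formal positive charge and a methyl group. N6 carries a methyl group and is doubly bonded to N9. C1 is the inner alkyne carbon and bears the cyanomethyl group. C5 is the terminal carbon and bears a hydrogen. Two bonds must form: N6-C1 and N3-C5. N3, N9, N6, C1 and C5 then close a five-membered ring. As drawn, N6-N9 drops to a single bond. C1-C5 goes from a triple bond to a double bond. That is all the drawing gives me.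

Now the forecaster's line of thought. The forecaster reasoned that the dipole would donate from a high-lying occupied orbital into the empty orbital of the alkyne. It expected the cyanomethyl group to withdraw only weakly through its saturated carbon. The alkyne should then be close to unactivated. It assumed that a dipole already bent would need less distortion than a linear one. It expected the nitrogen framework to gain stability on closing the ring. The forecaster concluded with one figure for the barrier.

Then the two new bonds. The forecaster reasoned that N3 would be the more nucleophilic end because of its formal negative charge. It expected N3 to lead the attack on the terminal carbon C5. It expected N6-C1 to lag and to be the longer bond, with the substituted carbon and the less nucleophilic nitrogen. The forecaster reasoned that a strongly exothermic step should reach its transition state with both bonds still long, which would make it early.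

I turn to the calculation and take one question at a time. What kind of path is it? The path has a single stage.

Next, the geometry of the saddle point. The optimised structure has N3-C5 measuring 2.11 Å at the transition state. The forecast of 2.20 Å for N3-C5 came out 0.09 Å too long, which counts as a hit. The same structure has N6-C1 measuring 2.18 Å. The forecast of 2.38 Å for N6-C1 came out 0.20 Å too long. For scale, I set beside them N3-C5 measuring 1.44 Å at the product end of the path and N6-C1 measuring 1.40 Å.

How far have the bonds come? I need a measure for that. The charges are IAO charges and the bond orders are of Wiberg's kind, in the IAO basis, at B3LYP-D3(BJ)/def2-SVP. The new bonds stand at a bond order of 0.34 for N6-C1 at the transition state and a bond order of 0.36 for N3-C5. The saddle point also has a bond order of 1.30 for N6-N9, a bond order of 1.30 for N3-N9 and a bond order of 2.47 for C1-C5. I put the new bonds on a scale from reactant to product. N6-C1 has covered 30% of the way to its product bond order, and N3-C5 has covered 36% of the way to its product bond order. The two forming bonds have made 33% of their change in bond order on average. I also note a synchronicity of 0.92 at the transition state. The blind forecast that the transition state would be early holds: the transition state is early.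

Energies remain. The level is PBE0-D3(BJ)/def2-TZVP//B3LYP-D3(BJ)/def2-SVP in the gas phase, the energies are given in electronic energy and a barrier is counted from the separated molecules, unless something else is named. I begin with the two ends of the step. Between them lies a reaction energy that comes to -58.1 kcal/mol in electronic energy between the separate, relaxed molecules of the two sides at PBE0-D3(BJ)/def2-TZVP//B3LYP-D3(BJ)/def2-SVP in the gas phase.

Now the climb. Each partner pays to reach its saddle-point shape, and the pair then interact. The 17.6 kcal/mol of electronic energy to distort partner A, the 12.6 kcal/mol of electronic energy to distort partner B and the electronic interaction energy of -19.0 kcal/mol between them add up to the barrier of 11.2 kcal/mol in electronic energy above the separated molecules at B3LYP-D3(BJ)/def2-SVP in the gas phase. I settle on one last figure for the climb, a 13.8 kcal/mol barrier in electronic energy above the separated molecules at PBE0-D3(BJ)/def2-TZVP//B3LYP-D3(BJ)/def2-SVP in the gas phase. The blind forecast of 15.0 kcal/mol for the barrier in electronic energy above the separated molecules at PBE0-D3(BJ)/def2-TZVP//B3LYP-D3(BJ)/def2-SVP in the gas phase came out 1.2 kcal/mol too high, which counts as a hit.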